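Start at the reactant end of the path, where every bond still stands as drawn on the left of `CC(C)[C@@H:6]1[CH2:3][CH:5]=[N:9]1>>CC(C)/[CH:6]=[N:9]\[CH:5]=[CH2:3]`.

What is the molecule at this end? It is `CC(C)[C@@H:6]1[CH2:3][CH:5]=[N:9]1`, and four atoms make up its ring: three carbons and one nitrogen. Going round by the labels, C6 is bonded to C3, C3 to C5, C5 to N9 by the double bond, and N9 back to C6.

What is the molecule at the other end? It is `[CH2:3]=[CH:5]/[N:9]=[CH:6]\C(C)C`, an open chain that holds no ring. The same four atoms now run in a row from C3 through C5 and N9 to C6. C3 and C5 share a double bond, C5 and N9 a single bond, and N9 and C6 a double bond.

The step drawn here, read from left to right, is a four-electron ring opening of a 1-azetine.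

Which bonds change on the way? One bond breaks: C3-C6. No bond forms between atoms that were unbonded in the reactant. C3-C5 rises to a double bond. N9-C6 rises to a double bond. C5-N9 drops to a single bond. All four bonds of the ring are therefore involved.

Which electrons are the four of the class name? Read from the drawing, they are the pair of C3-C6 and the extra pair of the C5-N9 double bond.

What do the reacting atoms carry? C6 bears one hydrogen and the isopropyl group, the sole substituent on the ring, and it is a stereocentre as drawn. At the product end, C6 bears the same hydrogen and the same isopropyl group, and its double bond to N9 leaves it with no stereocentre. C3 is a methylene group in the ring and a methylene end in the product, with no substituent at either end. C5 bears one hydrogen throughout. N9 bears neither hydrogen nor substituent, and it stays bonded to both C5 and C6. The isopropyl group thus sits on one end of the breaking bond, with N9 next to it on the ring, and the other end of that bond, C3, carries hydrogens alone.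

How far has the breaking bond come at the saddle point, and where does this step stand among its class?

A bond's progress is the share made of its change in Wiberg bond order from end to end of the path; the energies, electronic, in the gas phase, at B3LYP-D3(BJ)/def2-SVP, count from the minimum at the reactant end of the path. 37.3 kcal/mol is the barrier, -5.7 kcal/mol the reaction energy. The saddle point has C3-C6 at 2.16 Å (bond order 0.55).

At the saddle point the breaking bond has come 46% of its way; its class, 284 steps computed alike, has a median of 46%, with eight of ten from 44% to 50%: this step lies inside that span. Cut in two at their median reaction energy, -6.2 kcal/mol, these steps part so: the more downhill half has its saddle points at a median of 45%, the other half at 47%: in this class the bonds have come less far at the saddle points of the more downhill steps; this step is of the less downhill half. Three classes, computed alike and ordered by their median reaction energies, each with that median and, behind it, the median of how far the bonds have come at its saddle points: 166 steps of the kind a 1,3-dipolar cycloaddition of a nitrile ylide to an alkene: -61.9 kcal/mol, 23%; 415 steps of the kind a 1,3-dipolar cycloaddition of a nitrone to an alkene: -20.9 kcal/mol, 39%; this step's own class, 284 steps: -6.2 kcal/mol, 46%. Eight of ten or more of the steps of this step's class keep within 4 points of its median; allow for as much on a next step of the class; less far the more downhill that next step is. At the more reliable ωB97M-V/def2-TZVP the median reaction energy for the 1,3-dipolar cycloaddition of a nitrile ylide to an alkene would be about -70 kcal/mol in place of -61.9 kcal/mol.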